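Faced with `C(C[N:8](Cc1c[nH]c2c1ncnc2O)[C@H](CO)[C@H]1COC(=O)N1)C[CH2:2][Br:4]>>c12ncnc(c1[nH]cc2C[N+:8]1([CH2:2]CCC1)[C@H](CO)[C@H]1COC(=O)N1)O.[Br-:4]`, a forecaster would fix on one difficulty: that a neutral molecule must turn into a separated cation and anion. The drawing shows a displacement of bromide by an amine of the same chain, which closes a ring. N8 carries a four-carbon chain that ends in C2, and C2 carries Br4. N8 also bears a branched carbon and a methylene group joined to the fused ring system. The bond N8-C2 forms and C2-Br4 breaks. The product `[N+]1([C@H](CO)[C@@H]2NC(=O)OC2)(CCCC1)Cc1c2ncnc(c2[nH]c1)O` has a five-membered ring with a positively charged nitrogen, and `[Br-]` leaves as bromide.

The forecaster reasoned that charge should develop with only the molecule's own groups to steady it, and that this should cost energy. The forecaster thought the tether could place the nitrogen lone pair behind the carbon-bromine bond. The forecaster judged that the branched groups on the nitrogen should matter less at a primary carbon. It reasoned that the hydroxyl groups and the two nitrogen-hydrogen groups should help the departing bromide, and that this help should grow at the transition state. The barrier should therefore come in under that of the same attack between two separate molecules. For the lengths, the forecaster reasoned that charge separation would demand a strongly stretched C2-Br4. It reasoned that N8-C2 should be longer than in the product but well formed.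

The neural network potential OrbMol v2 produced both energies and geometries. The measure is gas-phase electronic energy, from the minimum at the start of the path, unless noted. How high is the step? For this ring closure the calculation arrives at a barrier that comes to 31.5 kcal/mol. The blind forecast of 22.0 kcal/mol for the barrier turned out 9.5 kcal/mol too low. For the overall step, the computation returns a reaction energy of -0.7 kcal/mol between the path's two minima, where the products lie together as an ion pair. One starting conformer lies behind the barrier.

A chemist reading the result turns to the two bonds. GFN2-xTB supplied the bond orders, of Wiberg's kind. The two changing bonds show a bond order of 0.36 for N8-C2 in the transition structure and a bond order of 0.50 for C2-Br4.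

Lengths come next, with the bond that breaks. The reactant has C2-Br4 at 1.95 Å at the reactant end of the path, and the saddle point has C2-Br4 of length 2.56 Å at the transition state. The forecast of 2.55 Å for C2-Br4 ended up 0.01 Å too short.

The new bond remains. The product has N8-C2 at 1.53 Å at the product end, and the optimised saddle point shows N8-C2 measuring 2.01 Å at the saddle point. The guess of 2.05 Å for N8-C2 turned out 0.04 Å too long. The potential was built to copy ωB97M-V/def2-TZVPD.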